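`COC(OC)[C:8](=O)[O:6]/[CH:3]=[CH:9]\[CH:5]=[N:1]\C>>COC(OC)[C:8](=O)[N:1](C)/[CH:5]=[CH:9]\[CH:3]=[O:6]`

`C[Si](C)(C)C[C:8](=O)[O:6]/[CH:3]=[CH:9]\[CH:5]=[N:1]\C>>C[Si](C)(C)C[C:8](=O)[N:1](C)/[CH:5]=[CH:9]\[CH:3]=[O:6]`

Read from left to right, both reactions drawn here are of one class: each is a 1,5-shift of an acyl group from oxygen to nitrogen.

In the dimethoxymethyl member and in the (trimethylsilyl)methyl member alike, the reacting framework is the same. Each reactant, as drawn, is an enol ester: O6 is bonded to the acyl carbon C8, which carries its own carbonyl oxygen, and to C3 of the chain C3, C9, C5, N1. Along that chain C3 is doubly bonded to C9, C9 singly to C5, and C5 doubly to N1, an imine nitrogen that bears a methyl group.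

In both reactions, the bond N1-C8 forms and the bond O6-C8 breaks. Within the chain, C3-O6 rises to a double bond, C5-C9 rises to a double bond, N1-C5 drops to a single bond and C9-C3 drops to a single bond.

One group is changed, and it stands directly on C8, the atom at which a bond forms and a bond breaks. In the dimethoxymethyl member C8 carries a carbon bearing two methoxy groups; in the (trimethylsilyl)methyl member it carries a methylene carbon bearing a trimethylsilyl group.

Each product is an amide: N1 bears C8, its methyl group and C5, and the chain ends at C3 as an aldehyde, with O6 as its oxygen.

The two barriers have the same kind of zero: the reactant at its lowest located minimum; one set of geometries, from B3LYP-D3(BJ)/def2-SVP, serves both kinds of energy, and the harmonic frequencies come from there too; every barrier below is computed at B3LYP-D3(BJ)/def2-SVP in the gas phase; gaps of 1.0 kcal/mol or less are left uncalled; a zero-point-corrected energy holds the electronic energy and the zero-point energy of the harmonic vibrations.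

The barriers in electronic energy are 7.7 kcal/mol for the dimethoxymethyl member and 13.7 kcal/mol for the (trimethylsilyl)methyl member; between the two lies a gap of 6.0 kcal/mol, the dimethoxymethyl member being the lower.

In the zero-point-corrected energy the barrier is 7.5 kcal/mol for the dimethoxymethyl member and 13.4 kcal/mol for the (trimethylsilyl)methyl member; the gap is 5.9 kcal/mol, and the lower barrier is the dimethoxymethyl member's.

From electronic energy to the zero-point-corrected energy the dimethoxymethyl member's barrier moves by -0.2 kcal/mol and the (trimethylsilyl)methyl member's by -0.3 kcal/mol; the gap between the two, counted as the (trimethylsilyl)methyl member's barrier less the dimethoxymethyl member's, changes from +6.0 kcal/mol to +5.9 kcal/mol, by 0.1 kcal/mol.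

Over 171 counted pairs, made of 150 reactions of this class, the sizes of the moves have these medians: 0.2 kcal/mol for a barrier, 0.1 kcal/mol for a gap; for eight of ten gaps the move is 0.3 kcal/mol or less; of the 104 pairs whose gap is called in electronic energy, the order in the zero-point-corrected energy is the same in 100, the reverse in none and too close to call in 4; this pair is among those counted.

With a further pair of the class in view, carry the gap over from electronic energy to the zero-point-corrected energy unchanged and allow 0.3 kcal/mol, which covers eight cases of ten; the barriers themselves move at least twice as far: 0.2 kcal/mol in the median against 0.1 kcal/mol; these numbers are on the change of the kind of energy alone, not on how true the harmonic treatment is.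

With 0.1 kcal/mol, the move of this pair's gap lies within the allowance of 0.3 kcal/mol; and the order stands: the lower barrier is the dimethoxymethyl member's in electronic energy and in the zero-point-corrected energy.

How often such an estimate holds was counted on some computed cases of the class; for further cases it may hold less often.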